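The reaction at issue is `C=C/[CH:7]=[N+:5](/C)[O-:9].CCO[C:1](C)=[CH2:3]>>C=C[C@H:7]1[N:5](C)[O:9][CH2:3][C@:1]1(C)OCC`, and the drawing already says a good deal. In `C=C/[CH:7]=[N+:5](/C)[O-:9]`, C7 bears a vinyl group and one hydrogen and is double-bonded to N5. N5 bears a methyl group and O9, with a formal positive charge on N5 and a formal negative charge on O9. In `CCO[C:1](C)=[CH2:3]`, the double bond joins C1, which bears a methyl group and an ethoxy group, to C3, an unsubstituted methylene end.

Two bonds form, and the ends can be matched in two ways. If C7-C1 and O9-C3 form, the substituted carbon C1 ends up bound to carbon, as in `C=C[C@H:7]1[N:5](C)[O:9][CH2:3][C@:1]1(C)OCC` and `C=C[C@@H:7]1[N:5](C)[O:9][CH2:3][C@:1]1(C)OCC`. If C7-C3 and O9-C1 form, C1 ends up bound to the ring oxygen and carries two oxygens, as in `C=C[C@@H:7]1[CH2:3][C@@:1](C)(OCC)[O:9][N:5]1C` and `C=C[C@@H:7]1[CH2:3][C@:1](C)(OCC)[O:9][N:5]1C`. Each product holds a five-membered ring, with the vinyl group still on C7. On every path C7-N5 and C1-C3 drop to a single bond. Each of the two connections also goes by two names, exo and endo, which gives four paths from one pair of molecules. Endo and exo go by the alkene's methyl group here, and not by its ether group.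

Three questions are open. How far have the new bonds come at each transition state? How high is each barrier? What differs between the transition states of the two connections?

Consider the connection at carbon. The optimised structure of the exo form has C7-C1 at 2.17 Å and O9-C3 at 1.97 Å at the transition state of the exo substituted carbon at carbon path. The endo form shows C7-C1 at 2.21 Å and O9-C3 at 1.93 Å at the transition state of the endo substituted carbon at carbon path. At oxygen, the exo form has C7-C3 at 2.14 Å and O9-C1 at 2.16 Å at the transition state of the exo substituted carbon at oxygen path, and the endo form shows C7-C3 at 2.14 Å and O9-C1 at 2.17 Å at the transition state of the endo substituted carbon at oxygen path.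

Energies enter here. Unless the sentence names something else, read every energy as electronic energy at ωB97M-V/def2-TZVP on geometries from B3LYP-D3(BJ)/def2-SVP in the gas phase and every barrier as measured from the separated molecules. Set side by side, in rising order of the barrier in electronic energy above the separated molecules at ωB97M-V/def2-TZVP//B3LYP-D3(BJ)/def2-SVP in the gas phase: the exo substituted carbon at oxygen path, 16.1 kcal/mol, and the endo substituted carbon at oxygen path, 17.1 kcal/mol, about the same; the exo substituted carbon at carbon path, 25.6 kcal/mol, and the endo substituted carbon at carbon path, 26.1 kcal/mol, about the same. The four paths span a range of 10.0 kcal/mol between the lowest and the highest value of the barrier in electronic energy above the separated molecules at ωB97M-V/def2-TZVP//B3LYP-D3(BJ)/def2-SVP in the gas phase in the series. Within the oxygen pair, the barrier in electronic energy above the separated molecules at ωB97M-V/def2-TZVP//B3LYP-D3(BJ)/def2-SVP in the gas phase of the endo substituted carbon at oxygen path and that of the exo substituted carbon at oxygen path lie 1.0 kcal/mol apart, which counts as about the same. For that pair, the exo substituted carbon at oxygen path and the endo substituted carbon at oxygen path lie too close to name a winner. Across the two connections, the barrier in electronic energy above the separated molecules at ωB97M-V/def2-TZVP//B3LYP-D3(BJ)/def2-SVP in the gas phase of the exo substituted carbon at oxygen path lies 9.5 kcal/mol below that of the exo substituted carbon at carbon path.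

What sets the transition states apart? The charges and bond orders need a convention: the charges are IAO charges and the bond orders are of Wiberg's kind, in the IAO basis, at B3LYP-D3(BJ)/def2-SVP. Position along the path comes next. The transition state of the exo substituted carbon at carbon path is central, and the transition state of the endo substituted carbon at carbon path is central. The transition state of the exo substituted carbon at oxygen path is early, and the transition state of the endo substituted carbon at oxygen path is early. On the exo path at carbon, O9-C3 and C7-C1 are about equally far along at the transition state of the exo substituted carbon at carbon path.

Where does the charge sit on the two alkene carbons? The calculation finds a charge of 0.15 e on C1 at the transition state of the exo substituted carbon at carbon path and a charge of -0.23 e on C3. On the matching path at oxygen, the structure carries a charge of 0.27 e on C1 at the transition state of the exo substituted carbon at oxygen path and a charge of -0.36 e on C3. One atom of the other molecule that receives a new bond on every path is O9. In the computed structures, in rising order of the charge on O9 at the transition state: the endo substituted carbon at oxygen path, -0.50 e, and the exo substituted carbon at oxygen path, -0.49 e, about the same; the endo substituted carbon at carbon path, -0.40 e, and the exo substituted carbon at carbon path, -0.40 e, about the same.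

Does the charge on O9 go along with the barrier here?

Among the four paths, in every pair that differs in both, the lower barrier in electronic energy above the separated molecules at ωB97M-V/def2-TZVP//B3LYP-D3(BJ)/def2-SVP in the gas phase goes with the more negative charge on O9 at the transition state.

Now the reaction energies. For the four products, in rising order of the reaction energy in electronic energy between the separate, relaxed molecules of the two sides at ωB97M-V/def2-TZVP//B3LYP-D3(BJ)/def2-SVP in the gas phase: the endo substituted carbon at oxygen path, -33.3 kcal/mol, and the exo substituted carbon at oxygen path, -33.3 kcal/mol, about the same; the endo substituted carbon at carbon path, -22.7 kcal/mol; the exo substituted carbon at carbon path, -20.7 kcal/mol.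

Does the reaction energy go along with the barrier here?

Among the four paths, in every pair that differs in both, the lower barrier in electronic energy above the separated molecules at ωB97M-V/def2-TZVP//B3LYP-D3(BJ)/def2-SVP in the gas phase goes with the lower reaction energy between the separate, relaxed molecules of the two sides.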